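The forecaster had the structures, the bonds that change, the level and the medium to work from. It had no number of the calculation: no energy, no distance, no bond order. The step in front of it can be written in one line: `CS[C:7](=[S:9])[O:4][C@:2](C)(CCOC(C)=O)[CH3:3]>>CS[C:7]([SH:9])=[O:4].CC(=O)OCC[C:2](C)=[CH2:3]`. The step drawn here, read from left to right, is a Chugaev elimination.

What does the drawing hold? C2 carries O4, a methyl group, the methyl carbon C3 and a two-carbon chain that ends in an acetate ester. C2 is therefore a tertiary carbon, and H3 sits on C3. O4 links C2 to C7, and C7 bears the thione sulfur S9 and a methylthio group. The right side of the arrow shows two molecules, the alkene `[CH2:3]=[C:2](C)CCOC(C)=O` and the sulfur fragment `CS[C:7](=[O:4])[SH:9]`. To get there, H3-C3 breaks, C2-O4 breaks and H3-S9 forms. C3-C2 rises to a double bond, O4-C7 rises to a double bond and C7-S9 drops to a single bond.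

What would somebody make of the saddle point from this alone? The forecaster pictured S9 reaching back for H3 across a ring of six atoms. The forecaster reasoned that the alkyl groups on C2 would stabilise positive character there as C2-O4 stretched. It expected C2-O4 to be long at the transition state and H3-C3 to be stretched by a partial transfer of H3. The saddle should sit centrally between reactant and products.

And the cost? The forecaster reasoned that a strong carbon-hydrogen bond would have to break. The tertiary centre should still pull the barrier down. It guessed a figure for the barrier and for each of the two lengths.

Now the calculation. Is there a saddle point that links the two ends? The optimised structure has a single imaginary frequency of 251i cm-1, and along the path the bonds change in one stage. The atoms H3, C3, C2 and O4 define an angle H3-C3-C2-O4 of -7° at the transition state.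

Take the carbon-hydrogen bond on C3. The computed path has H3-C3 at 1.09 Å at the reactant end of the path and then H3-C3 at 1.18 Å at the transition state. The forecast of 1.34 Å for H3-C3 was 0.16 Å too long.

The next distance to ask about joins the tertiary carbon to oxygen. Here the path starts with C2-O4 at 1.48 Å at the reactant end of the path and reaches C2-O4 at 2.20 Å at the transition state. The forecast of 2.05 Å for C2-O4 was 0.15 Å too short, which counts as a hit.

The remaining distance runs from hydrogen to sulfur, with H3-S9 at 1.98 Å and then H3-S9 at 1.36 Å at the product end of the path.

How far have the bonds come at the saddle point? For this question, bond orders are Wiberg bond orders in the IAO basis and charges are IAO charges, at B3LYP-D3(BJ)/def2-SVP. The three drawn as forming or breaking show C2-O4 with a bond order of 0.23 at the transition state, H3-C3 with a bond order of 0.68 and H3-S9 with a bond order of 0.22. The other bonds of the ring show C3-C2 with a bond order of 1.24, O4-C7 with a bond order of 1.52 and C7-S9 with a bond order of 1.30. Set against the whole path, C2-O4 stands at 73% of its change in bond order. In the same structure, H3-C3 stands at 29% of its change in bond order, and H3-S9 stands at 23% of its change in bond order. Over all three, the three forming and breaking bonds have made 42% of their change in bond order on average. The blind forecast that the transition state would be central holds: the saddle point is central.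

What happens on the two heteroatoms of the ring? Oxygen goes from a charge of -0.32 e on O4 at the reactant end of the path to a charge of -0.47 e on O4 at the transition state. Sulfur goes from a charge of -0.19 e on S9 at the reactant end of the path to a charge of -0.26 e on S9 at the transition state.

Which motion carries the molecule over the saddle point? C2-O4 makes up 52% of the stretching of the three forming and breaking bonds in the imaginary mode, and H3-S9 makes up 39% of the stretching of the three forming and breaking bonds in the imaginary mode. The share of the carbon-hydrogen bond is the last to name: H3-C3 makes up 9% of the stretching of the three forming and breaking bonds in the imaginary mode.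

That leaves the energy. Unless something else is named, an energy here is an electronic energy at PBE0-D3(BJ)/def2-TZVP on geometries from B3LYP-D3(BJ)/def2-SVP in the gas phase and a barrier is counted from the minimum at the reactant end of the path. The balance of the whole step comes to a 3.9 kcal/mol reaction energy at PBE0-D3(BJ)/def2-TZVP//B3LYP-D3(BJ)/def2-SVP in the gas phase, in electronic energy, between the minima at the two ends of the path. The saddle point itself stands at a barrier of 26.2 kcal/mol at PBE0-D3(BJ)/def2-TZVP//B3LYP-D3(BJ)/def2-SVP in the gas phase, in electronic energy, above the minimum at the reactant end of the path. The blind forecast of 31.0 kcal/mol for the barrier in electronic energy above the minimum at the reactant end of the path at PBE0-D3(BJ)/def2-TZVP//B3LYP-D3(BJ)/def2-SVP in the gas phase was 4.8 kcal/mol too high.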